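Notes to self on what "the barrier" means for this cycloaddition. Start from the drawings. The diene `Br[C:9]([CH:2]=[CH2:4])=[CH2:7]` carries a bromine on the inner carbon C9; its ends C4 and C7 are plain methylene groups, and C2 bears only hydrogen. The alkene `CO/[CH:1]=[CH:6]/C#N` has a methoxy group on C1 and a cyano group on C6. C4-C6 forms and C7-C1 forms, so a six-membered carbocycle closes, giving `CO[C@H:1]1[CH2:7][C:9](Br)=[CH:2][CH2:4][C@@H:6]1C#N`. In the drawn product C2-C9 rises to a double bond, while C4-C2, C9-C7 and C6-C1 each drop to a single bond. The saddle point is the exo one, with the reacting atoms in a ring of six.

Before any number, the blind view. The forecaster reasoned that the methoxy group should dampen what the cyano group does for the alkene. The forecaster judged the bromine to be a substituent that would neither help nor hurt the diene much. It also expected the diene to pay a small price for reaching the reactive shape. From that it guessed an ordinary barrier for a moderately activated pair. For the reaction energy, the forecaster argued that trading two pi bonds for two sigma bonds in a new ring should release a typical amount of energy.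

Convention for everything below: energies are given in electronic energy at ωB97M-V/def2-TZVP//B3LYP-D3(BJ)/def2-SVP in the gas phase, unless something else is named, and a barrier is counted from the separated molecules. The calculation finds a 21.8 kcal/mol barrier in electronic energy above the separated molecules at ωB97M-V/def2-TZVP//B3LYP-D3(BJ)/def2-SVP in the gas phase. The blind forecast of 22.0 kcal/mol for the barrier in electronic energy above the separated molecules at ωB97M-V/def2-TZVP//B3LYP-D3(BJ)/def2-SVP in the gas phase lies 0.2 kcal/mol over the calculated value and counts as a hit. The step ends with a reaction energy of -42.3 kcal/mol in electronic energy between the separate, relaxed molecules of the two sides at ωB97M-V/def2-TZVP//B3LYP-D3(BJ)/def2-SVP in the gas phase. On that side, the blind forecast of -40.0 kcal/mol for the reaction energy in electronic energy between the separate, relaxed molecules of the two sides at ωB97M-V/def2-TZVP//B3LYP-D3(BJ)/def2-SVP in the gas phase lies 2.3 kcal/mol over the calculated value.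

Now the kinds of energy, one after another. For the vibrational ground level, going from electronic energy to electronic energy with zero-point energy at B3LYP-D3(BJ)/def2-SVP in the gas phase raises the barrier, counted from the separated molecules, by 1.1 kcal/mol. Next, going from electronic energy to enthalpy at B3LYP-D3(BJ)/def2-SVP in the gas phase moves the barrier, counted from the separated molecules, by 0.5 kcal/mol, which counts as about the same. The following kind is the one that a rate expression takes, and here the same saddle point shows a 36.2 kcal/mol barrier in free energy (harmonic, 1 atm) above the separated molecules at ωB97M-V/def2-TZVP//B3LYP-D3(BJ)/def2-SVP in the gas phase. The free energy of activation is the gap in free energy between the saddle point and the chosen starting point. Treating the low modes differently leaves a 36.8 kcal/mol barrier in free energy (low modes after Grimme, 1 atm) above the separated molecules at ωB97M-V/def2-TZVP//B3LYP-D3(BJ)/def2-SVP in the gas phase. Changing the standard state on the harmonic number yields a 34.3 kcal/mol barrier in free energy (harmonic, 1 M) above the separated molecules at ωB97M-V/def2-TZVP//B3LYP-D3(BJ)/def2-SVP in the gas phase.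

Then the starting point of the count. The two partners can sit in a complex ahead of the saddle point, and from that zero the result is a 23.1 kcal/mol barrier in electronic energy above the complex of the two partners at ωB97M-V/def2-TZVP//B3LYP-D3(BJ)/def2-SVP in the gas phase. In free energy the complex as zero leads to a 28.3 kcal/mol barrier in free energy (harmonic, 1 atm) above the complex of the two partners at ωB97M-V/def2-TZVP//B3LYP-D3(BJ)/def2-SVP in the gas phase. At the geometry level, counted from the complex of the two partners the barrier in electronic energy at B3LYP-D3(BJ)/def2-SVP in the gas phase is 2.5 kcal/mol higher than counted from the separated molecules. Keep basis-set superposition in mind: with a double-zeta basis, partners that sit close use each other's basis functions, so the complex and the saddle point both come out a few kcal/mol too low relative to the separated molecules.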